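A: In `Cl[C:9](/[CH:2]=[CH:6]\[CH:1]=[CH:8]/[CH3:7])=[CH:5]\Cl>>Cl/[C:9](=[CH:2]/[CH:6]=[CH:1]\[CH:8]=[CH2:7])[CH2:5]Cl` a methyl group, C7, ends the chain on one side, and a chlorine sits on C5 on the other, with a second chlorine on the neighbouring C9.

B: Which bonds have to change?

A: H7-C7 breaks and H7-C5 forms. C7-C8, C1-C6 and C2-C9 rise to double bonds, and C1-C8, C2-C6 and C9-C5 drop to single bonds.

As drawn, from left to right, this step is a [1,7]-sigmatropic hydrogen shift.

B: What would one expect of the barrier from these structures alone?

A: The forecaster reasoned that the barrier would be mainly the cost of bending the chain into a helix and stretching the bond to hydrogen at C7 while the new one forms at C5. It thought the helical geometry would be cramped.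

B: And the energy of the step?

A: The forecaster reasoned that a terminal methylene at C7 and a saturated C5 would give up alkene substitution and the conjugation of the vinylic chlorine. It concluded that the product should be a little less stable and the step mildly uphill.

B: Then how high is the climb?

A: The level is ωB97M-V/def2-TZVP//B3LYP-D3(BJ)/def2-SVP in the gas phase and the energies are given in electronic energy, unless something else is named; a barrier is counted from the reactant at its lowest located minimum. The calculation gives a barrier of 28.7 kcal/mol in electronic energy above the reactant at its lowest located minimum at ωB97M-V/def2-TZVP//B3LYP-D3(BJ)/def2-SVP in the gas phase. The blind forecast of 26.0 kcal/mol for the barrier in electronic energy above the reactant at its lowest located minimum at ωB97M-V/def2-TZVP//B3LYP-D3(BJ)/def2-SVP in the gas phase was 2.7 kcal/mol too low.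

B: That is one kind of energy. What do the others give?

A: Next comes a barrier of 26.4 kcal/mol in electronic energy with zero-point energy above the reactant at its lowest located minimum at ωB97M-V/def2-TZVP//B3LYP-D3(BJ)/def2-SVP in the gas phase. Then the step shows a barrier of 25.4 kcal/mol in enthalpy above the reactant at its lowest located minimum at ωB97M-V/def2-TZVP//B3LYP-D3(BJ)/def2-SVP in the gas phase.

B: And the free energy of activation?

A: That is the difference in free energy between the saddle point and the reactant, the quantity that enters a rate constant. Here the step has a barrier of 28.4 kcal/mol in free energy (harmonic, 1 atm) above the reactant at its lowest located minimum at ωB97M-V/def2-TZVP//B3LYP-D3(BJ)/def2-SVP in the gas phase. Beside it stands a barrier of 28.4 kcal/mol in free energy (harmonic, 1 M) above the reactant at its lowest located minimum at ωB97M-V/def2-TZVP//B3LYP-D3(BJ)/def2-SVP in the gas phase.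

B: What about the low modes?

A: Those enter as a barrier of 27.7 kcal/mol in free energy (low modes after Grimme, 1 atm) above the reactant at its lowest located minimum at ωB97M-V/def2-TZVP//B3LYP-D3(BJ)/def2-SVP in the gas phase. With the other standard state, the step has a barrier of 27.7 kcal/mol in free energy (low modes after Grimme, 1 M) above the reactant at its lowest located minimum at ωB97M-V/def2-TZVP//B3LYP-D3(BJ)/def2-SVP in the gas phase.

B: Where else can the count start?

A: The path itself supplies a second zero, with a barrier of 27.2 kcal/mol in electronic energy above the minimum at the reactant end of the path at ωB97M-V/def2-TZVP//B3LYP-D3(BJ)/def2-SVP in the gas phase.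

B: And where does the step lead?

A: The step has a reaction energy of -1.1 kcal/mol in electronic energy between the separate, relaxed molecules of the two sides at ωB97M-V/def2-TZVP//B3LYP-D3(BJ)/def2-SVP in the gas phase. The blind forecast of 4.0 kcal/mol for the reaction energy in electronic energy between the separate, relaxed molecules of the two sides at ωB97M-V/def2-TZVP//B3LYP-D3(BJ)/def2-SVP in the gas phase was 5.1 kcal/mol too high. The path shows a reaction energy of 2.8 kcal/mol in electronic energy between the minima at the two ends of the path at ωB97M-V/def2-TZVP//B3LYP-D3(BJ)/def2-SVP in the gas phase. The geometry method gives a reaction energy of 3.5 kcal/mol in electronic energy between the minima at the two ends of the path at B3LYP-D3(BJ)/def2-SVP in the gas phase.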